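`C[S@:7](=[O:3])[CH2:8][CH2:6]c1cccc(Cl)c1>>C[S:7][OH:3].Clc1cccc([CH:6]=[CH2:8])c1`

`C[S@@:7](=[O:3])[CH2:8][CH2:6]C=O>>C[S:7][OH:3].O=C[CH:6]=[CH2:8]`

As drawn, from left to right, either reaction is a sulfoxide syn elimination.

The single change between the two starting materials is the group on C6. The 3-chlorophenyl member carries a benzene ring there, with a chlorine meta to C6, and the formyl member carries an aldehyde group, its carbon bonded straight to C6. The rest of the drawing is the same in both: a methyl sulfoxide, with S7 holding a methyl group and O3, and a two-carbon chain running from S7 through C8 to C6. The changed group therefore sits directly on a reacting atom. C8, the other carbon of the chain, carries hydrogens and nothing else. In both reactions the sulfoxide oxygen takes a hydrogen off the chain. H6-O3 forms. H6-C6 breaks. C8-S7 breaks, and the chain comes away from the sulfur. C6-C8 rises to a double bond, and S7-O3 drops to a single bond. Both reactions give the same sulfur product, methanesulfenic acid, in which S7 holds the methyl group and O3, and O3 holds the former H6. The other product is an alkene with the changed group on its double bond: a styrene with the chlorine still on its ring from the 3-chlorophenyl member, and acrolein from the formyl member.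

The numbers compared are electronic energies at B3LYP-D3(BJ)/def2-SVP; gaps of 1.0 kcal/mol or less are left uncalled; both members' barriers are counted from the reactant at its lowest located minimum; each structure is the one optimised in the gas phase, and the solvent model is laid on it by a single point. For the 3-chlorophenyl member the barrier in the gas phase is 23.5 kcal/mol, for the formyl member it is 13.7 kcal/mol: the two lie 9.8 kcal/mol apart, and the formyl member has the lower barrier. In a conductor-like polarizable continuum model of toluene one finds a barrier of 23.9 kcal/mol for the 3-chlorophenyl member and of 14.7 kcal/mol for the formyl member: the two lie 9.2 kcal/mol apart, and the formyl member has the lower barrier. From the gas phase to the conductor-like model of toluene the 3-chlorophenyl member's barrier moves by +0.4 kcal/mol and the formyl member's by +1.0 kcal/mol; taken as the formyl member's barrier less the 3-chlorophenyl member's, the gap is -9.8 kcal/mol in the gas phase and -9.2 kcal/mol in the conductor-like model of toluene, a move of 0.6 kcal/mol. With 74 pairs of 69 reactions of this class counted, the same change of medium moves a barrier by 1.0 kcal/mol in the median and a pair's gap by 0.3 kcal/mol, sizes without sign; eight of ten gaps move by 0.8 kcal/mol or less; among the 59 pairs with a called gap in the gas phase the order is the same in the conductor-like model of toluene for 54, the other way round for none and too close to call for 5; this pair is among those counted. Turning to a further pair of the class, the gap in the conductor-like model of toluene is usually found within 0.8 kcal/mol of the gap in the gas phase; a barrier by itself moves by 1.0 kcal/mol in the median, at least twice as far as a gap (0.3 kcal/mol); these numbers leave aside how near the continuum model comes to the truth. With 0.6 kcal/mol, the move of this pair's gap lies within the 0.8 kcal/mol that eight of ten keep; the pair's order holds: the formyl member has the lower barrier in the gas phase and in the conductor-like model of toluene.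

How often such an estimate holds was counted on some computed cases of the class; for further cases it may hold less often.

Oxidised sulfur needs a larger basis than def2-SVP. With the geometries unchanged, a better level, ωB97M-V/def2-TZVP, gives gas-phase barriers of 33.8 kcal/mol for the 3-chlorophenyl member and 22.2 kcal/mol for the formyl member.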